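I start with the drawing: `CO[C:5]([CH:8]=[CH2:1])=[CH2:9].O=C1C=CC(=O)[CH:3]=[C:7]1F>>CO[C:5]1=[CH:8][CH2:1][C@H:3]2C(=O)C=CC(=O)[C@@:7]2(F)[CH2:9]1`. C5 carries the methoxy group and a double bond to the methylene end C9. C8 links C5 to a second double bond, the one to the methylene end C1. On the other partner, C7 carries the fluorine and C3 a hydrogen. A double bond joins C3 and C7, and each of the two has a carbonyl carbon as a ring neighbour. Two bonds must form: C1-C3 and C9-C7. C8-C5 rises to a double bond. C1-C8, C5-C9 and C3-C7 each drop to a single bond. The new ring holds C1, C8, C5, C9, C7 and C3, so six atoms.

The step drawn here, read from left to right, is a Diels-Alder reaction.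

The forecaster reasoned that the methoxy group would push electron density into the ends of the diene. It reasoned that the two carbonyl groups would pull density out of C3 and C7. The forecaster thought that the fluorine on C7 would add to that pull. The forecaster concluded that a small orbital gap should ease the climb. The forecaster argued that trading two pi bonds for two sigma bonds should release energy. The forecaster thought that the new enol ether would add some stabilisation. The forecaster thought that the fluorinated ring-fusion carbon would give some of that back.

Now I need a convention. Here the level is ωB97M-V/def2-TZVP//B3LYP-D3(BJ)/def2-SVP in the gas phase, energies are told in electronic energy and a barrier is measured from the separated molecules, save where something else is named. For this saddle point the calculation gives a barrier of 16.8 kcal/mol at ωB97M-V/def2-TZVP//B3LYP-D3(BJ)/def2-SVP in the gas phase, in electronic energy, above the separated molecules. The blind forecast of 14.0 kcal/mol for the barrier in electronic energy above the separated molecules at ωB97M-V/def2-TZVP//B3LYP-D3(BJ)/def2-SVP in the gas phase turned out 2.8 kcal/mol too low.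

I move on to the other kinds of energy, one at a time. Zero-point energy brings me to a barrier of 18.2 kcal/mol at ωB97M-V/def2-TZVP//B3LYP-D3(BJ)/def2-SVP in the gas phase, in electronic energy with zero-point energy, above the separated molecules. The enthalpy of activation is the enthalpy of the saddle point minus the enthalpy of the separated molecules. Enthalpy gives a barrier of 17.5 kcal/mol at ωB97M-V/def2-TZVP//B3LYP-D3(BJ)/def2-SVP in the gas phase, in enthalpy, above the separated molecules. Free energy gives a barrier of 31.9 kcal/mol at ωB97M-V/def2-TZVP//B3LYP-D3(BJ)/def2-SVP in the gas phase, in free energy (harmonic, 1 atm), above the separated molecules. The treatment of the low modes gives a barrier of 32.5 kcal/mol at ωB97M-V/def2-TZVP//B3LYP-D3(BJ)/def2-SVP in the gas phase, in free energy (low modes after Grimme, 1 atm), above the separated molecules. Back with harmonic modes, a new standard state gives a barrier of 30.0 kcal/mol at ωB97M-V/def2-TZVP//B3LYP-D3(BJ)/def2-SVP in the gas phase, in free energy (harmonic, 1 M), above the separated molecules. With low modes and standard state both changed, I reach a barrier of 30.6 kcal/mol at ωB97M-V/def2-TZVP//B3LYP-D3(BJ)/def2-SVP in the gas phase, in free energy (low modes after Grimme, 1 M), above the separated molecules.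

Now I keep the structures and swap the method. Level after level on the same structures (the saddle point and the minima on both sides, from B3LYP-D3(BJ)/def2-SVP), the barrier in electronic energy above the separated molecules in the gas phase reads 9.9 kcal/mol at B3LYP-D3(BJ)/def2-SVP, 14.0 kcal/mol at B3LYP-D3(BJ)/def2-TZVP, 7.8 kcal/mol at PBE0-D3(BJ)/def2-SVP, 14.2 kcal/mol at ωB97X-D/def2-SVP and 16.8 kcal/mol at ωB97M-V/def2-TZVP.

Now I look at where the step leads. The blind forecast of -31.0 kcal/mol for the reaction energy in electronic energy between the separate, relaxed molecules of the two sides at ωB97M-V/def2-TZVP//B3LYP-D3(BJ)/def2-SVP in the gas phase turned out 15.5 kcal/mol too high. The separated molecules give a reaction energy of -46.5 kcal/mol at ωB97M-V/def2-TZVP//B3LYP-D3(BJ)/def2-SVP in the gas phase, in electronic energy, between the separate, relaxed molecules of the two sides. The path's ends give a reaction energy of -29.8 kcal/mol at ωB97M-V/def2-TZVP//B3LYP-D3(BJ)/def2-SVP in the gas phase, in electronic energy, between the minima at the two ends of the path.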